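The forecaster had the two drawn structures, the list of bonds that change, and the method and medium to be used; it had no geometry and no energy. The reactant is `C[C:2]1([C:4](C)=[CH2:9])N[CH:5]1[CH2:8]N`, an aziridine whose ring atom C2 carries a methyl group and an isopropenyl group, C4 with its terminal methylene C9. The other ring carbon, C5, carries the aminomethyl carbon C8, and H8 is one of the hydrogens on C8. The product is `C[C:2](N/[CH:5]=[CH:8]\N)=[C:4](C)[CH3:9]`, an open chain. Setting the two drawings side by side, C8-H8 breaks, C2-C5 breaks and opens the three-membered ring, and C9-H8 forms. C9-C4 drops to a single bond, C2-C4 rises to a double bond, and C5-C8 rises to a double bond. The six reacting atoms H8, C8, C5, C2, C4 and C9 make up a six-membered ring at the transition state.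

The forecaster reasoned that opening the small ring would make this hydrogen shift easier than the same shift in an open chain. It thought that the ring bond should be weak to begin with, since its fully substituted carbon bears the alkenyl group. The forecaster argued that the amino group should make the hydrogen next to it easier to remove. It reasoned that the ring nitrogen would stabilise the new double bond, so that the product would be well stabilised. Against this the forecaster weighed the cost that a hydrogen shift around a six-membered ring should carry in any case, and from that balance it guessed its barrier. The ring bond was expected to be stretched at the transition state but not gone. The hydrogen was expected to sit roughly between its two carbons, and from this the forecaster guessed the length of the new bond. The transition state as a whole was expected to be central.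

Now the geometry. The saddle point found by the calculation shows lengths of 1.32 Å for C8-H8 and 1.99 Å for C2-C5 and 1.50 Å for C9-H8 at the transition state. To put the stretching into bond terms a convention is needed: bond orders are Wiberg bond orders in the IAO basis and charges are IAO charges, at B3LYP-D3(BJ)/def2-SVP on the data set's geometries. For the hydrogen, the calculation gives a C8-H8 bond order of 0.52 at the transition state and a C9-H8 bond order of 0.39. On these two bonds: at the transition state, C8-H8 and C9-H8 are about equally far along. For the ring bond the calculation gives this comparison: the bond order of C2-C5 at the transition state, 0.38, is smaller than that of C8-H8, 0.52. The three carbon-carbon bonds of the shifting framework come out with a C9-C4 bond order of 1.35 at the transition state, a C2-C4 bond order of 1.44 and a C5-C8 bond order of 1.32. As shares of the whole change: C8-H8 has made 44% of its change in bond order, C2-C5 has made 59% of its change in bond order, and C9-H8 has made 41% of its change in bond order. As an overall figure, the three forming and breaking bonds have made 48% of their change in bond order on average. The moving hydrogen appears in the calculation as H8 with a charge of 0.14 e, and its new partner as C9 with a charge of -0.38 e.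

The next question is how high the saddle point lies. On the energies: what follows is electronic energy at B3LYP-D3/TZVP in the gas phase wherever nothing else is named, with each barrier counted from the reactant as the data set optimised it on its own. The saddle point and the energies, at B3LYP-D3/TZVP, come from the RGD1 data set, which assigned the saddle point to this reaction with a trained classifier and reports no path followed from it at a DFT level; ours, on the data set's geometries, are the bond orders and charges, at B3LYP-D3(BJ)/def2-SVP. The data set lists this step in the opposite direction: the side told here as the reactant is the one that it lists as the product, and the barrier told here is counted from the data set's own energies of the saddle point and of that side. The calculation gives a barrier in electronic energy at B3LYP-D3/TZVP in the gas phase (above the reactant as the data set optimised it on its own) that comes to 39.7 kcal/mol. For the two sides it gives a reaction energy in electronic energy at B3LYP-D3/TZVP in the gas phase (between the molecules of the two sides, each as the data set optimised it on its own) that comes to -16.8 kcal/mol. The way back has a 56.4 kcal/mol reverse barrier in electronic energy at B3LYP-D3/TZVP in the gas phase (above the product as the data set optimised it on its own).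

That leaves the verdicts, item by item. On the ring bond: the blind forecast of 2.10 Å for C2-C5 at the transition state was 0.11 Å too long, which counts as a hit. On the new bond to hydrogen: the forecast of 1.48 Å for C9-H8 was 0.02 Å too short, which counts as a hit. On the look of the saddle point: the blind forecast that the transition state would be central holds: the saddle point is central. On the barrier: the blind forecast of 31.0 kcal/mol for the barrier in electronic energy at B3LYP-D3/TZVP in the gas phase (above the reactant as the data set optimised it on its own) was 8.7 kcal/mol too low.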